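Take the reaction as drawn, `N[C:1](O)=[O:6].C=[CH2:8]>>C=[CH:8][C:1](N)(O)[OH:6]`, and list what this step has to make and break: C1-C8 and O6-H8 are the two bonds that form, and C8-H8 is the bond that breaks. Steps of two public data sets, computed anew, with the same pattern of forming, breaking and order-changing bonds between the same elements make up its class.

What are the two molecules? The first is carbamic acid: a single carbon, C1, carrying an amino group, a hydroxyl group and a double bond to O6. The second is ethylene, two carbons joined by a double bond, with two hydrogens on each. Neither molecule carries a formal charge, and you will find none in the product.

Which atoms of ethylene take part? You need one of its carbons, C8, and one of the hydrogens on that carbon, H8. The other carbon is a methylene end, and it keeps both of its hydrogens and its double bond to C8. Now look at C1. Its amino group and its hydroxyl group stand directly on this reacting carbon, and as drawn their bonds to C1 stay as they are.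

What happens at O6? It has no hydrogen on the left of the arrow. It takes H8 from C8, and C1-O6 drops to a single bond. And at C8? It gives up H8 and takes C1 in its place, keeping its other hydrogen. How many atoms are involved in these changes? Four: at the saddle point the reacting atoms C1, O6, H8 and C8 form a ring of four atoms.

And the product? C1 now bears a vinyl group, made up of C8 and the methylene end, alongside the amino group and two hydroxyl groups, the new one being O6 with the former H8 on it.

On geometries from B3LYP-D3(BJ)/def2-SVP throughout: electronic energies in the gas phase, with barriers from the separated molecules. The barrier of this step: 77.7 kcal/mol at M06-2X/def2-TZVP; 77.5 kcal/mol at ωB97M-V/def2-TZVP; the move, -0.2 kcal/mol. Its class, 89 steps computed alike, has a median of +0.6 kcal/mol for that change, with eight of ten from -0.9 kcal/mol to +1.2 kcal/mol: this step lies inside that span. For a next step of this class computed alike: add the class's median to the barrier at M06-2X/def2-TZVP and allow for 1.5 kcal/mol: in eight of ten or more of these steps the sum lay that near the barrier at ωB97M-V/def2-TZVP. For this step the sum is 78.3 kcal/mol and the barrier at ωB97M-V/def2-TZVP 77.5 kcal/mol: 0.8 kcal/mol apart, within the allowance; taken as it is, the barrier at M06-2X/def2-TZVP misses that at ωB97M-V/def2-TZVP by 0.2 kcal/mol; this step is itself among the 89 steps counted.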